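The step, as drawn, is `O=[N+]([O-])c1ccc(/[C:6]([CH:3]=[CH2:9])=[CH:2]/[CH:7]=[C:5]=O)cc1>>O=[N+]([O-])c1ccc([C:6]2=[CH:3][CH2:9][C:5](=O)[CH:7]=[CH:2]2)cc1`. Start with what stands on the atoms that must meet. C5 is the ketene carbon: it carries the oxygen and has C7 as its only carbon neighbour. C9 is a methylene end, joined to C3. Neither C5 nor C9 bears the aryl group. A chain runs from C7 through C2 to C6, and C3 is also attached to C6. C6 carries the phenyl ring, whose nitro group stands opposite the point of attachment. The product as drawn holds a six-membered ring. C5-C9 forms. C5-C7, C2-C6 and C3-C9 each drop to a single bond, while C7-C2 and C6-C3 each rise to a double bond. As drawn, from left to right, this step is a six-electron ring closure of a dienylketene to a cyclohexa-2,4-dienone.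

What has to be known before a barrier means anything? How high is the saddle point, at which level is that height stated, and what number comes out when the structures stay and the level is another? The saddle point and the minima on both sides were optimised at B3LYP-D3(BJ)/def2-SVP, and each other level is a single point on those structures. What follows is electronic energy at B3LYP-D3(BJ)/def2-SVP in the gas phase wherever nothing else is named, with each barrier counted from the minimum at the reactant end of the path. On the level that supplied the structures, the calculation arrives at a barrier in electronic energy above the minimum at the reactant end of the path at B3LYP-D3(BJ)/def2-SVP in the gas phase that comes to 6.9 kcal/mol. What do the single points say? The first of them brings a barrier in electronic energy above the minimum at the reactant end of the path at B3LYP/6-31G(d)//B3LYP-D3(BJ)/def2-SVP in the gas phase that comes to 7.1 kcal/mol. The second one yields a barrier in electronic energy above the minimum at the reactant end of the path at ωB97M-V/def2-TZVP//B3LYP-D3(BJ)/def2-SVP in the gas phase that comes to 10.9 kcal/mol.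

The other end of the path needs the same scrutiny: how far apart in energy do the two minima lie? The ring closure comes with a reaction energy in electronic energy between the minima at the two ends of the path at B3LYP-D3(BJ)/def2-SVP in the gas phase that comes to -27.2 kcal/mol. The first single point supplies a reaction energy in electronic energy between the minima at the two ends of the path at B3LYP/6-31G(d)//B3LYP-D3(BJ)/def2-SVP in the gas phase that comes to -28.3 kcal/mol. The second one delivers a reaction energy in electronic energy between the minima at the two ends of the path at ωB97M-V/def2-TZVP//B3LYP-D3(BJ)/def2-SVP in the gas phase that comes to -28.2 kcal/mol.

A sceptic still asks what separates each single-point barrier from the barrier on the structures' own level. Taking the levels in the same order, in electronic energy in the gas phase, the change from B3LYP-D3(BJ)/def2-SVP to B3LYP/6-31G(d)//B3LYP-D3(BJ)/def2-SVP moves the barrier, counted from the minimum at the reactant end of the path, by 0.2 kcal/mol, which counts as about the same. For the remaining level, in electronic energy in the gas phase, the change from B3LYP-D3(BJ)/def2-SVP to ωB97M-V/def2-TZVP//B3LYP-D3(BJ)/def2-SVP raises the barrier, counted from the minimum at the reactant end of the path, by 4.0 kcal/mol.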